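`CC(=O)[N-:4]/[N+:1](C)=[N:6]/C(F)(F)F.Cl[C:8]#[CH:7]>>CC(=O)[N:4]1[N:1](C)[N:6](C(F)(F)F)[CH:7]=[C:8]1Cl`

`CC(=O)[N-:4]/[N+:1](C)=[N:6]/C(F)(F)F.C[C:8]#[CH:7]>>CC(=O)[N:4]1[N:1](C)[N:6](C(F)(F)F)[CH:7]=[C:8]1C`

The two reactions drawn here belong to one class: read from left to right, each is a 1,3-dipolar cycloaddition of an azimine to an alkyne.

The chloro member and the methyl member share one azimine, a chain of three nitrogen atoms. Its end atom N4 carries an acetyl group and a formal negative charge. The central atom N1 carries a methyl group and a formal positive charge, and it is joined by a double bond to N6, the other end of the chain, which bears a trifluoromethyl group. The partner in each member is a terminal alkyne, with a hydrogen on C7 and a triple bond C7-C8. In both members N6-C7 forms and N4-C8 forms, so the two ends of the azimine close onto the two alkyne carbons. As drawn, no bond breaks outright: N6-N1 drops to a single bond, C7-C8 drops from a triple to a double bond, and the formal charges on N4 and N1 disappear. The one group that is changed stands on C8, an atom that gains a bond: a chlorine atom in the chloro member, a methyl group in the methyl member. Each product is a five-membered ring of three nitrogen atoms and two carbon atoms, with acetyl on N4, methyl on N1, trifluoromethyl on N6, hydrogen on C7 and the varied group on C8.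

Either member's barrier starts from the separated molecules; all barriers here are electronic energies in the gas phase; which barrier is the lower is said only for gaps over 1.0 kcal/mol; the energies at both levels rest on the geometries optimised at B3LYP-D3(BJ)/def2-SVP. The barriers at B3LYP-D3(BJ)/def2-SVP are 9.9 kcal/mol for the chloro member and 7.3 kcal/mol for the methyl member; the methyl member's is the lower by 2.6 kcal/mol. At B3LYP-D3(BJ)/def2-TZVP the calculation gives 14.8 kcal/mol for the chloro member and 12.7 kcal/mol for the methyl member; between the two lies a gap of 2.1 kcal/mol, the methyl member being the lower. From B3LYP-D3(BJ)/def2-SVP to B3LYP-D3(BJ)/def2-TZVP the chloro member's barrier moves by +4.9 kcal/mol and the methyl member's by +5.4 kcal/mol; the gap between the two, counted as the methyl member's barrier less the chloro member's, changes from -2.6 kcal/mol to -2.1 kcal/mol, by 0.5 kcal/mol. Among 532 counted pairs that 359 reactions of the class form, barriers move by 5.1 kcal/mol in the median, gaps by 0.6 kcal/mol, each taken without its sign; in eight of ten pairs the gap moves by 1.4 kcal/mol at most; 355 of the pairs have a gap that is called at B3LYP-D3(BJ)/def2-SVP: at B3LYP-D3(BJ)/def2-TZVP the order is kept in 311 of these, turned round in none and too close to call in 44; this pair is among those counted. With a further pair of the class in view, the gap at B3LYP-D3(BJ)/def2-TZVP is estimated as the gap at B3LYP-D3(BJ)/def2-SVP, plus or minus 1.4 kcal/mol in eight cases of ten; a single barrier is another matter: its median move, 5.1 kcal/mol, is at least twice the gap's, 0.6 kcal/mol; how true either level is lies outside these numbers. This pair's gap moves by 0.5 kcal/mol, within the allowance of 1.4 kcal/mol; and the order stands: the lower barrier is the methyl member's at B3LYP-D3(BJ)/def2-SVP and at B3LYP-D3(BJ)/def2-TZVP.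

How often such an estimate holds was counted on some computed cases of the class; for further cases it may hold less often.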